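How close does a forecast made from the structures alone come to the calculated transition state of this reaction?

Let us begin with what the forecaster could see. It saw the reaction as drawn, `C/[CH:1]=[CH:9]/[CH:7]=[CH2:2].FC(F)[CH:3]=[O:4]>>C[C@@H:1]1[CH:9]=[CH:7][CH2:2][O:4][C@@H:3]1C(F)F`, along with the level, the medium and the bonds that change. Every calculated number stayed hidden from it.

The step drawn here, read from left to right, is a hetero-Diels-Alder reaction of a diene with a heterodienophile.

Partner A is `[CH2:2]=[CH:7]/[CH:9]=[CH:1]/C`, which bears C1, C2, C7 and C9, and partner B is `[O:4]=[CH:3]C(F)F`, which bears C3 and O4.

Look at the atoms. C1 carries the methyl group, and C2 is the methylene end of the chain C1, C9, C7, C2. C3 is the aldehyde carbon and carries the difluoromethyl group, and O4 is its oxygen. Two bonds form, C1-C3 and C2-O4. C9-C7 rises to a double bond, while C1-C9, C7-C2 and C3-O4 each drop to a single bond. The product is `C[C@@H]1C=CCO[C@@H]1C(F)F`, a six-membered ring that contains the oxygen.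

Now the reasoning from the structures. The forecaster reasoned that the difluoromethyl group would lower the empty orbital of the carbonyl. It thought this would make the aldehyde a reasonably good partner for a plain alkyl diene. It expected a barrier below that of an unactivated aldehyde. The forecaster reasoned that the carbonyl carbon would be the electrophilic site and, probably mistakenly, that the diene end with the methyl group would be the more nucleophilic one; in such a diene that is usually the methylene end, C2. It expected C1-C3 to be the more developed bond at the transition state and C2-O4 to stay long and weakly formed. The forecaster concluded that the transition state would be early because one bond would be fairly advanced and the other barely begun.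

Now we can turn to the calculation. The calculated transition state is endo, and its reacting atoms form a ring of six atoms. The path runs in one stage.

We start with the geometry. The optimised structure has C1-C3 measuring 2.05 Å at the transition state. The forecast of 2.10 Å for C1-C3 turned out 0.05 Å too long, which counts as a hit. The other forming bond appears as C2-O4 measuring 2.06 Å. The forecast of 2.50 Å for C2-O4 turned out 0.44 Å too long. For scale, the finished ring has C1-C3 measuring 1.54 Å at the product end of the path and C2-O4 measuring 1.42 Å.

How far have the bonds come? For this question, the bond orders are of Wiberg's kind, in the IAO basis and the charges are IAO charges, at B3LYP-D3(BJ)/def2-SVP. The forming bonds appear as C1-C3 with a bond order of 0.46 at the transition state and C2-O4 with a bond order of 0.34. The chain from C1 to C2 carries C1-C9 with a bond order of 1.38, C9-C7 with a bond order of 1.41 and C7-C2 with a bond order of 1.50. The carbonyl shows C3-O4 with a bond order of 1.45. Counted as progress, C1-C3 stands at 46% of its change in bond order, and C2-O4 stands at 34% of its change in bond order. The two forming bonds have made 40% of their change in bond order on average. The blind forecast that the transition state would be early does not hold: this is a central transition state.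

What remains is the height of the climb. What follows is enthalpy at B3LYP-D3(BJ)/def2-TZVP on geometries from B3LYP-D3(BJ)/def2-SVP in the gas phase, with each barrier counted from the separated molecules, wherever nothing else is named. For the step as a whole, the calculation has a -19.6 kcal/mol reaction energy between the separate, relaxed molecules of the two sides, in enthalpy at B3LYP-D3(BJ)/def2-TZVP//B3LYP-D3(BJ)/def2-SVP in the gas phase. At the transition state, the 25.7 kcal/mol of electronic energy to distort partner A, the 16.1 kcal/mol of electronic energy to distort partner B and the electronic interaction energy of -28.0 kcal/mol between them add up to the barrier of 13.8 kcal/mol in electronic energy above the separated molecules at B3LYP-D3(BJ)/def2-SVP in the gas phase. Last comes a barrier of 20.6 kcal/mol above the separated molecules, in enthalpy at B3LYP-D3(BJ)/def2-TZVP//B3LYP-D3(BJ)/def2-SVP in the gas phase. The blind forecast of 22.0 kcal/mol for the barrier in enthalpy above the separated molecules at B3LYP-D3(BJ)/def2-TZVP//B3LYP-D3(BJ)/def2-SVP in the gas phase turned out 1.4 kcal/mol too high, which counts as a hit. For steps of this kind the more reliable ωB97M-V/def2-TZVP puts the reaction energy about 8 kcal/mol lower than B3LYP-D3(BJ)/def2-TZVP does, which would make it about -28 kcal/mol in enthalpy for this step.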